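Take the bonds that have to be made and broken, and read them off the reaction as drawn: `c1coc(/[CH:5]=[CH:9]/[CH:7]=[CH2:1])c1.FC(F)C[CH:2]=[O:3]>>FC(F)C[C@H:2]1[CH2:1][CH:7]=[CH:9][C@@H:5](c2ccco2)[O:3]1`. Which bonds are new? You find two: C1-C2 forms, and C5-O3 forms. What happens to the bonds already there? C2-O3 drops to a single bond, C1-C7 drops to a single bond, C9-C5 drops to a single bond, and C7-C9 rises to a double bond.

Now look at what the atoms carry. C5 bears the five-membered oxygen ring, and C2 bears a methylene group that ends in a difluoromethyl group. Walk round the new ring in the product: O3, C2, C1, C7, C9, C5, and on to O3. You have counted six ring atoms, with the double bond between C7 and C9.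

As drawn, from left to right, this step is a hetero-Diels-Alder reaction of a diene with a heterodienophile.

At the saddle point the reacting atoms form a ring of six atoms, and the shape is endo. That saddle point and the minima on both sides were optimised at B3LYP-D3(BJ)/def2-SVP in gas phase, and each other level you meet here is a single point on those geometries. Two questions are open. How high is the barrier? And how far does that number differ from level to level?

Unless something else is named, an energy here is an electronic energy at B3LYP-D3(BJ)/def2-SVP in the gas phase and a barrier is counted from the separated molecules.

Start with the level that found the geometries, where the calculation gives a barrier of 16.3 kcal/mol in electronic energy above the separated molecules at B3LYP-D3(BJ)/def2-SVP in the gas phase. For the step as a whole you get a -21.4 kcal/mol reaction energy in electronic energy between the separate, relaxed molecules of the two sides at B3LYP-D3(BJ)/def2-SVP in the gas phase.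

Now take another functional on the same basis set. What comes out on those geometries? You get a barrier of 14.6 kcal/mol in electronic energy above the separated molecules at PBE0-D3(BJ)/def2-SVP//B3LYP-D3(BJ)/def2-SVP in the gas phase. The step as a whole comes to a -30.0 kcal/mol reaction energy in electronic energy between the separate, relaxed molecules of the two sides at PBE0-D3(BJ)/def2-SVP//B3LYP-D3(BJ)/def2-SVP in the gas phase. And the shift? From B3LYP-D3(BJ)/def2-SVP to PBE0-D3(BJ)/def2-SVP//B3LYP-D3(BJ)/def2-SVP the barrier, counted from the separated molecules, falls by 1.7 kcal/mol; both barriers are in electronic energy in the gas phase.

Then comes a third functional, again on the same basis set. Here you read a barrier of 19.5 kcal/mol in electronic energy above the separated molecules at ωB97X-D/def2-SVP//B3LYP-D3(BJ)/def2-SVP in the gas phase. For the two sides of the reaction there is a -29.0 kcal/mol reaction energy in electronic energy between the separate, relaxed molecules of the two sides at ωB97X-D/def2-SVP//B3LYP-D3(BJ)/def2-SVP in the gas phase. Set this against the starting level: from B3LYP-D3(BJ)/def2-SVP to ωB97X-D/def2-SVP//B3LYP-D3(BJ)/def2-SVP the barrier, counted from the separated molecules, rises by 3.2 kcal/mol; both barriers are in electronic energy in the gas phase.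

Finally, a second basis set enters. What do you find now? On the same geometries there stands a barrier of 23.3 kcal/mol in electronic energy above the separated molecules at ωB97X-D/def2-TZVP//B3LYP-D3(BJ)/def2-SVP in the gas phase. The step as a whole stands at a -22.7 kcal/mol reaction energy in electronic energy between the separate, relaxed molecules of the two sides at ωB97X-D/def2-TZVP//B3LYP-D3(BJ)/def2-SVP in the gas phase. One last comparison with the starting level remains: from B3LYP-D3(BJ)/def2-SVP to ωB97X-D/def2-TZVP//B3LYP-D3(BJ)/def2-SVP the barrier, counted from the separated molecules, rises by 7.0 kcal/mol; both barriers are in electronic energy in the gas phase.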